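How high is the barrier when a hydrogen passes from a rhodium cation to an alkene held on the metal? The step under study is this one: `[RhH2+:4]<-1<-2(<-[CH:3](CN([C@@H](CN3CC3)C(N)=O)CC=C)=[CH2:2]1)(<-[P:1](C)(C)c1ccccc1[P:5]2(C)C)<-[OH]C>>[RhH+:4]<-1(<-[OH]C)([C@@H:3]([CH3:2])CN([C@@H](CN2CC2)C(=O)N)CC=C)<-[P:1](c2ccccc2[P:5]1(C)C)(C)C`. The step is an insertion of an alkene into one rhodium-hydrogen bond of a cationic dihydride. Arrows mark ligand atoms that lend electrons to the metal, and neighbouring carbons with arrows are held side-on as one unit. The source of both geometries and energies is OrbMol v2, a neural network potential. The ligands on Rh4 at the start include bis(dimethylphosphino)benzene and methanol. Rh4 also holds H4, a second hydrogen and the alkene C3-C2, and the phosphorus atoms P1 and P5 sit on neighbouring carbons of the benzene ring. C3 carries a methylene group leading to a tertiary nitrogen, and that nitrogen holds an allyl group and a stereogenic carbon bearing an amide and an arm that ends in an aziridine. The alkene starts lined up with the bond from Rh4 to H4, so no turn is in the barrier. One arrangement of the ligands was computed. The complex is a singly charged cation, treated without a counterion.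

A blind forecast came first; it had the drawing, the type of step and a note on the start, and no number. The forecaster took the metal for an electron-poor cationic rhodium centre, held by a rigid, strongly donating chelate, and reasoned that H4 already lay in line with the alkene, leaving little to reorganise. It judged that the remaining hydrogen on the metal loosened the site, and that the new carbon-hydrogen bond and the bond from Rh4 to C3 made the step downhill, with an early saddle point. It sent H4 to the open terminal carbon C2 and allowed a little strain from the arm on C3 pressing against the methyl groups on phosphorus, while the nitrogen substituent, the methanol and the remote aziridine, amide and allyl groups seemed minor, apart from gas-phase contacts with the cation that might hold the start a little and raise the barrier a bit. Hydride insertions at such cations, it reasoned, usually cost little, because the spherical orbital of hydrogen keeps its hold on the metal during the move. It therefore committed to a small barrier. For Rh4-H4 in the transition state it foresaw only a modest stretch, with the hydrogen still tightly held in a compact ring of atoms.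

OrbMol v2 aims to copy ωB97M-V/def2-TZVPD, and a small network trained at that level on similar steps corrected the electronic energies. The electronic energies contain no zero-point energy, and a hydrogen moves in this step. Energies are gas-phase electronic energy, measured from the starting minimum. The insertion takes a climb of 4.7 kcal/mol to the saddle point. The barrier comes from one starting conformer. For the barrier the guess was 6.0 kcal/mol, 1.3 kcal/mol too high. The end lies at 0.0 kcal/mol against the start, which counts as level.

The geometry follows the hydrogen across. C2-H4 forms, and Rh4-H4 and Rh4-C2 pass into an agostic contact. The drawing leaves it out, but at the end H4 and C2 are still held by Rh4, an agostic contact. After the step C2-H4 stands at 1.20 Å. No length is given for C2-H4 in the transition structure, where the method is less certain. Rh4-H4 goes from 1.58 Å before the step to 1.63 Å in the transition state and to 1.82 Å after the step. On Rh4-H4 in the transition structure the forecaster offered 1.67 Å, which is 0.04 Å too long. At the saddle point Rh4-C2 is 2.24 Å; it is 2.26 Å before the step and 2.30 Å after the step. Along the alkene, C3-C2 is 1.42 Å at the saddle point, against 1.37 Å before the step and 1.49 Å after the step. Rh4-C3 passes from 2.16 Å in the transition structure to 2.08 Å after the step. Around the chelate, at the transition state Rh4-P5 measures 2.30 Å; it is 2.35 Å before the step and 2.22 Å after the step. Rh4-P1 is 2.25 Å before the step, 2.30 Å in the transition state and 2.34 Å after the step.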